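The two partners are the ketene `O=[C:7]=[CH:3]F` and the alkene `CO[C:6](OC)=[CH2:2]`. In the ketene, C7 carries the carbonyl oxygen and is doubly bonded to C3, which bears a fluorine and a hydrogen. In the alkene, C6 carries two methoxy groups and is doubly bonded to the methylene carbon C2. The product `CO[C:6]1(OC)[C:7](=O)[C@@H:3](F)[CH2:2]1` is a four-membered ring with a ketone in it. To reach it, C7-C6 forms and C3-C2 forms, while C3-C7 drops to a single bond and C6-C2 drops to a single bond. In this orientation the carbon with the two methoxy groups ends up next to the carbonyl carbon, and the methylene carbon ends up next to the carbon that bears fluorine.

The forecaster reasoned that C2 should be the nucleophilic end of the alkene and C7 the electrophilic site of the ketene. It reasoned that this orientation would pair C2 with C3 and C6 with C7, so the usual charge transfer would be largely denied. The barrier was therefore expected to stand above that of the opposite orientation. The forecaster pictured the alkene engaging C7 at the outset, so that the bond to C7 would be the one to change before the other. The forecaster thought that the loss of the charge-transfer pull should place the transition state midway between complex and product. No intermediate was expected, and the path should run as a single event.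

Two conventions are needed to follow the path: energies are given in electronic energy at B3LYP-D3(BJ)/def2-SVP in the gas phase, unless something else is named, and a barrier is counted from the complex of the two partners; charges are IAO charges and bond orders are Wiberg bond orders in the IAO basis.

The place to look on the way up is the pair of contacts between the two molecules. In the calculation, 27% into the stretch of the path in which the bonds change, the electronic energy at B3LYP-D3(BJ)/def2-SVP in the gas phase stands at 16.0 kcal/mol above the complex of the two partners; C3-C2 is 2.50 Å long (bond order 0.09), C7-C6 is 2.06 Å long (0.25). What matters next is where the energy passes its top. The location of the summit is computed as follows: the transition state comes at 43% of the stretch of the path in which the bonds change. On its character, the blind forecast that the transition state would be central holds: judged by how far the bond changes have come, the transition state is central. At this top the path has a barrier of 21.1 kcal/mol in electronic energy above the complex of the two partners at B3LYP-D3(BJ)/def2-SVP in the gas phase. On the same geometries, the second method gives a barrier of 24.3 kcal/mol in electronic energy above the complex of the two partners at ωB97M-V/def2-TZVP//B3LYP-D3(BJ)/def2-SVP in the gas phase. The blind forecast of 20.0 kcal/mol for the barrier in electronic energy above the complex of the two partners at B3LYP-D3(BJ)/def2-SVP in the gas phase came out 1.1 kcal/mol too low, which counts as a hit.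

How do the two new bonds share the work? For one of them, C7-C6 reaches half of its change at 37% of the stretch of the path in which the bonds change. For the other, C3-C2 reaches half of its change at 54% of that stretch. As for the sequence, the blind forecast that C7-C6 would change before C3-C2 along the path holds: along the path C7-C6 changes before C3-C2.

The remaining thing to inspect is the ring at the product end, where both contacts can be read as ring bonds. There, 99% into the stretch of the path in which the bonds change, the electronic energy at B3LYP-D3(BJ)/def2-SVP in the gas phase stands at 5.7 kcal/mol below the complex of the two partners; C3-C2 is 1.73 Å long (bond order 0.86), C7-C6 is 1.54 Å long (0.87). Regarding the course of the whole path, the blind forecast that the path would run in one stage holds: the path runs in one stage.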